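All the forecaster had was the drawing of the step: `C1C[N+:1]([O-:6])=[CH:7]C1.C/[CH:4]=[CH:2]/C=O>>C[C@H:4]1[O:6][N:1]2CCC[C@H:7]2[C@@H:2]1C=O`. It could read off which atoms are joined and which bonds change. It had no energy, no length and no orbital from any calculation.

As drawn, from left to right, this step is a 1,3-dipolar cycloaddition of a nitrone to an alkene.

Partner A is `[O-:6][N+:1]1=[CH:7]CCC1`, which bears N1, O6 and C7, and partner B is `C/[CH:4]=[CH:2]/C=O`, which bears C2 and C4. Partner A is a ring of five atoms in which N1 carries O6 and is double-bonded to C7. Partner B is a chain of four carbons: C4 carries a methyl group, C2 carries the formyl group, and the two share a double bond. Two bonds form, C7-C2 and O6-C4, and a new ring of five atoms closes through O6, N1, C7, C2 and C4. That new ring shares the C7-N1 edge with the old one. In the product C7-N1 drops to a single bond, and C2-C4 drops to a single bond as well.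

From these drawings the forecaster reasoned toward two lengths, a position on the path and a barrier. The forecaster reasoned that the aldehyde group on C2 would pull electron density out of the double bond. It mistook C7 for the nucleophilic end of the dipole, which in a nitrone is the oxygen. The forecaster judged O6 to be richer in electrons but less polarizable. The methyl group on C4 should also hinder the approach of O6. The forecaster expected C7-C2 to be the shorter of the two new bonds at the saddle point and O6-C4 to be the longer.

Both bonds should still be long next to the product at that point, and the ring atoms should be only partly pyramidalized. The forecaster concluded that the transition state would sit in the middle of the path.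

For the barrier, the forecaster reasoned that two molecules joining into one would give up freedom of translation and rotation. That loss should cost free energy. The methyl group on C4 should add a further penalty, with little electronic help to offset it. The forecaster inferred its figure for the barrier from these two costs.

Now to the structure itself. The optimised saddle point has a single imaginary frequency of 382i cm-1, and the path has a single stage. The motion across it involves both new bonds: C7-C2 makes up 54% of the stretching of the two forming bonds in the imaginary mode, and O6-C4 makes up 46% of the stretching of the two forming bonds in the imaginary mode.

Take the carbon-carbon contact. The structure has C7-C2 measuring 2.23 Å at the transition state. The forecast of 2.18 Å for C7-C2 is 0.05 Å shorter than the calculated value and counts as a hit. The ring's other new bond shows O6-C4 measuring 1.90 Å. The forecast of 2.32 Å for O6-C4 is 0.42 Å longer than the calculated value. The guess that C7-C2 would be the shorter of the two new bonds at the saddle point does not hold. The finished ring carries C7-C2 measuring 1.55 Å at the product end of the path and O6-C4 measuring 1.44 Å.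

Lengths aside, there is the bond order, and by bond order is meant the Wiberg bond order in the IAO basis, by charge the IAO charge, at B3LYP-D3(BJ)/def2-SVP. The saddle point has C7-C2 with a bond order of 0.35 at the transition state and O6-C4 with a bond order of 0.48. Among the bonds of the starting molecules it has C7-N1 with a bond order of 1.35, C2-C4 with a bond order of 1.33 and O6-N1 with a bond order of 1.16. Measured against the whole path, C7-C2 has made 37% of its change in bond order, and O6-C4 has made 50% of its change in bond order. Over the pair, the two forming bonds have made 44% of their change in bond order on average. As to where the saddle point sits on the path, the blind forecast that the transition state would be central holds: the transition state is central.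

Charge passes between the partners: partner A has given up 0.10 e of charge at the transition state, and partner B has taken up 0.10 e of charge at the transition state. On the orbital side, the gap from the HOMO of partner B to the LUMO of partner A at B3LYP-D3(BJ)/def2-SVP, 6.5 eV, is larger than the gap from the HOMO of partner A to the LUMO of partner B at B3LYP-D3(BJ)/def2-SVP, 4.1 eV.

That leaves the price of the step. Unless something else is named, an energy here is a free energy (harmonic, 1 atm) at M06-2X/def2-TZVP on geometries from B3LYP-D3(BJ)/def2-SVP in the gas phase and a barrier is counted from the separated molecules. The transition state computed for this step is the exo one. The bill for reaching the saddle point has three entries in electronic energy. The 17.5 kcal/mol of electronic energy to distort partner A, the 13.5 kcal/mol of electronic energy to distort partner B and the electronic interaction energy of -27.2 kcal/mol between them add up to the barrier of 3.8 kcal/mol in electronic energy above the separated molecules at B3LYP-D3(BJ)/def2-SVP in the gas phase. Across the step as drawn, the calculation arrives at a reaction energy that comes to -10.4 kcal/mol between the separate, relaxed molecules of the two sides, in free energy (harmonic, 1 atm) at M06-2X/def2-TZVP//B3LYP-D3(BJ)/def2-SVP in the gas phase. In free energy the climb to the saddle point comes out as a 23.2 kcal/mol barrier above the separated molecules, in free energy (harmonic, 1 atm) at M06-2X/def2-TZVP//B3LYP-D3(BJ)/def2-SVP in the gas phase. The blind forecast of 25.0 kcal/mol for the barrier in free energy (harmonic, 1 atm) above the separated molecules at M06-2X/def2-TZVP//B3LYP-D3(BJ)/def2-SVP in the gas phase lies 1.8 kcal/mol over the calculated value and counts as a hit.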